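I start at the reactant end of the path, with the two molecules as drawn. The step reads `C[Se:2]CC#N.C[C:5](=[O:8])[O:1][OH:3]>>C[Se@@:2](CC#N)=[O:3].C[C:5]([OH:8])=[O:1]`. The step drawn here, read from left to right, is an oxidation of a selenide to the selenoxide by a peracid.

I take the selenide first: `C[Se:2]CC#N`. Se2 is bonded to a methyl group and to a carbon that carries the cyano group. Se2 starts with two carbon neighbours and no oxygen. On the right, O3 is bonded to Se2 as well. Now the peracid: `C[C:5](=[O:8])[O:1][OH:3]`. C5 carries a methyl group, a double bond to O8 and a single bond to O1. O1 is bonded to O3, and O3 carries H3. The oxygen that ends on selenium is O3, the one that carries H3 on the left. On the right, the former H3 is bonded to O8, and O1 stays on C5.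

Two bonds form: Se2-O3 and H3-O8. Two bonds break: O3-O1 and O3-H3. Three of these four bonds touch O3. The fourth, H3-O8, joins the hydrogen to the carbonyl oxygen of the peracid. On the right, O1-C5 rises to a double bond and C5-O8 drops to a single bond. I commit to that list and go on.

Now I need the terms for the numbers. By bond order is meant the Wiberg bond order in the IAO basis. The level is B3LYP-D3(BJ)/def2-SVP in the gas phase and the energies are given in electronic energy, unless something else is named; a barrier is counted from the complex of the two partners.

I look at Se2 and O3, then at H3 and O8. In the calculation, at 2% of the stretch of the path in which the bonds change the electronic energy at B3LYP-D3(BJ)/def2-SVP in the gas phase is 6.4 kcal/mol above the complex of the two partners, with Se2-O3 at 2.61 Å (bond order 0.09), H3-O8 at 1.77 Å (0.09), O3-H3 at 0.99 Å (0.75), O3-O1 at 1.47 Å (0.90).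

I walk on along the path. Where does the transition state lie? The transition state lies at 46% of the stretch of the path in which the bonds change. How far have the bond changes come there? Judged by how far the bond changes have come at the transition state, 28% on average (under 40% early, over 60% late), the transition state is early; the per cent of the stretch says where it lies on the way, which is another measure. How high is the crest? I write down a barrier in electronic energy above the complex of the two partners at B3LYP-D3(BJ)/def2-SVP in the gas phase that comes to 12.6 kcal/mol. Beside it I place a barrier in electronic energy above the complex of the two partners at ωB97M-V/def2-TZVP//B3LYP-D3(BJ)/def2-SVP in the gas phase that comes to 21.1 kcal/mol.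

Do the bonds change together or one after the other? Along the path O3-O1 changes before H3-O8, and along the path Se2-O3 changes before O3-H3. Along the path H3-O8 and O3-H3 change together. Along the path the bonds change in one stage.

I follow the path on. The bonds to watch now are O3-O1 and O3-H3. In the computed path, at 74% of the stretch of the path in which the bonds change the electronic energy at B3LYP-D3(BJ)/def2-SVP in the gas phase is 9.7 kcal/mol above the complex of the two partners, with Se2-O3 at 1.98 Å (bond order 0.73), H3-O8 at 1.53 Å (0.23), O3-H3 at 1.06 Å (0.64), O3-O1 at 2.09 Å (0.25). At 74% of that stretch the path is not yet at its end: the energy there lies 49.3 kcal/mol above the minimum at the product end of the path. The whole step has a reaction energy in electronic energy between the minima at the two ends of the path at B3LYP-D3(BJ)/def2-SVP in the gas phase that comes to -39.6 kcal/mol.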